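`CC[O:7][C:9]1(CC(F)F)[N:3]=[N:5]1`

Notes on one step, for later. The reactant has one ring, and the ring has three atoms. Its members are C9, N3 and N5, with a double bond between N3 and N5. Neither nitrogen carries a substituent, and no formal charge is drawn anywhere. C9 is the one ring atom with groups on it, and it has two. One is an ethoxy group, attached through O7, so C9 is bonded directly to an oxygen. The other is a difluoroethyl chain: a methylene carbon on C9, then a carbon that bears both fluorines and one hydrogen. The fluorine-bearing carbon is not bonded to C9; the methylene carbon stands between them.

The step as drawn is `CC[O:7][C:9]1(CC(F)F)[N:3]=[N:5]1>>CC[O:7][C:9]CC(F)F.[N:3]#[N:5]`.

As drawn, from left to right, this step is a loss of dinitrogen from a diazirine to a carbene.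

Compare the two sides. C9-N3 and C9-N5 break, and these are the two ring bonds at C9. No new bond between atoms is drawn. N3-N5 is drawn double on the left and triple on the right, and N3 and N5 go off as dinitrogen, `N#N`. What remains is `CC[O:7][C:9]CC(F)F`, where C9 is drawn with two neighbours, O7 and the methylene carbon.

Three matters are open: where the transition state lies, how high it stands, and how far the two breaking bonds have come there. Conventions for everything below: unless the sentence names something else, read every energy as electronic energy at B3LYP-D3(BJ)/def2-SVP in the gas phase and every barrier as measured from the minimum at the reactant end of the path. Also, charges are IAO charges and bond orders are Wiberg bond orders in the IAO basis.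

Now along the path from the reactant end, with the eye on C9-N3 and C9-N5. 26% into the stretch of the path in which the bonds change, the electronic energy at B3LYP-D3(BJ)/def2-SVP in the gas phase stands at 24.2 kcal/mol above the minimum at the reactant end of the path; C9-N3 is 1.65 Å long (bond order 0.76), C9-N5 is 1.98 Å long (0.56).

Where does the transition state lie? The transition state comes at 27% of the stretch of the path in which the bonds change.

How high does it stand? The calculation gives a 24.3 kcal/mol barrier at B3LYP-D3(BJ)/def2-SVP in the gas phase, in electronic energy, above the minimum at the reactant end of the path. Next to it stands a 26.1 kcal/mol barrier at ωB97M-V/def2-TZVP//B3LYP-D3(BJ)/def2-SVP in the gas phase, in electronic energy, above the minimum at the reactant end of the path.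

How far have the two breaking bonds come at that point? At the transition state the two breaking bonds stand, on average, at 31% of their change in bond order; under 40% counts as early and over 60% as late, so it is early; the per cent of the stretch measures something else, the place on the way.

For the profile as a whole, the path runs in one stage.

Then C9-N3 and C9-N5 once more. 74% into the stretch of the path in which the bonds change, the electronic energy at B3LYP-D3(BJ)/def2-SVP in the gas phase stands at 6.3 kcal/mol above the minimum at the reactant end of the path; C9-N3 is 2.29 Å long (bond order 0.14), C9-N5 is 2.58 Å long (0.10). The point at 74% of that stretch is not the path's end: its energy stands 12.7 kcal/mol above the minimum at the product end of the path. For the whole step the calculation has a -6.4 kcal/mol reaction energy at B3LYP-D3(BJ)/def2-SVP in the gas phase, in electronic energy, between the minima at the two ends of the path. For steps of this kind the more reliable ωB97M-V/def2-TZVP puts the reaction energy about 5 kcal/mol lower than B3LYP-D3(BJ)/def2-SVP does, which would make it about -11 kcal/mol for this step.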